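`CO/[CH:7]=[CH:6]/[CH:8]=[CH2:3].N#Cc1cccc([CH:4]=[O:1])c1`

The ring of atoms to watch at the saddle point has six members, C7, C6, C8, C3, O1 and C4, in this step: `CO/[CH:7]=[CH:6]/[CH:8]=[CH2:3].N#Cc1cccc([CH:4]=[O:1])c1>>CO[C@@H:7]1[CH:6]=[CH:8][CH2:3][O:1][C@@H:4]1c1cccc(C#N)c1`. The step drawn here, read from left to right, is a hetero-Diels-Alder reaction of a diene with a heterodienophile.

From the drawing, C7 carries the methoxy group and C3 is the methylene end of the diene. C4 is the aldehyde carbon, attached to the benzene ring that also holds the cyano group, and O1 is the aldehyde oxygen. Two bonds form, C7-C4 and C3-O1. C6-C8 rises to a double bond. C7-C6 drops to a single bond, and so does C8-C3. C4-O1 drops to a single bond as well. In the product, the methoxy group sits on C7 and the benzene ring on C4, and these two ring carbons are neighbours. The transition state is endo.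

Where the structures come from: the saddle point and the minima on both sides were optimised at B3LYP-D3(BJ)/def2-SVP in the gas phase. Every other level in these notes is a single point on those structures.

So the questions for later me are these. How high is this barrier at each level? What reaction energy comes with each level? How far does each single-point barrier stand from the barrier at the geometry's own level?

Convention first: unless something else is named, an energy here is an electronic energy at B3LYP-D3(BJ)/def2-SVP in the gas phase and a barrier is counted from the separated molecules.

Starting from the geometry's own level, the calculation gives this saddle point a 19.8 kcal/mol barrier above the separated molecules, in electronic energy at B3LYP-D3(BJ)/def2-SVP in the gas phase. The first single point on the same structures yields a 30.8 kcal/mol barrier above the separated molecules, in electronic energy at B3LYP/6-31G(d)//B3LYP-D3(BJ)/def2-SVP in the gas phase. Changing the basis set gives a 31.3 kcal/mol barrier above the separated molecules, in electronic energy at B3LYP/def2-SVP//B3LYP-D3(BJ)/def2-SVP in the gas phase. Last in line comes a 21.4 kcal/mol barrier above the separated molecules, in electronic energy at M06-2X/6-31G(d)//B3LYP-D3(BJ)/def2-SVP in the gas phase.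

Now the two ends of the step, taking the levels in the same order. The geometry's own level has a -16.6 kcal/mol reaction energy between the separate, relaxed molecules of the two sides, in electronic energy at B3LYP-D3(BJ)/def2-SVP in the gas phase. The first single point comes with a -7.3 kcal/mol reaction energy between the separate, relaxed molecules of the two sides, in electronic energy at B3LYP/6-31G(d)//B3LYP-D3(BJ)/def2-SVP in the gas phase. Next is a -6.9 kcal/mol reaction energy between the separate, relaxed molecules of the two sides, in electronic energy at B3LYP/def2-SVP//B3LYP-D3(BJ)/def2-SVP in the gas phase. The last level has a -24.2 kcal/mol reaction energy between the separate, relaxed molecules of the two sides, in electronic energy at M06-2X/6-31G(d)//B3LYP-D3(BJ)/def2-SVP in the gas phase.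

Back to the saddle point, and to the distance of each single-point barrier from the reference, level by level. For the first, with B3LYP-D3(BJ)/def2-SVP as the reference, B3LYP/6-31G(d)//B3LYP-D3(BJ)/def2-SVP gives a barrier, counted from the separated molecules, that is 11.0 kcal/mol higher, in electronic energy in the gas phase. For the second, with B3LYP-D3(BJ)/def2-SVP as the reference, B3LYP/def2-SVP//B3LYP-D3(BJ)/def2-SVP gives a barrier, counted from the separated molecules, that is 11.5 kcal/mol higher, in electronic energy in the gas phase. For the third, with B3LYP-D3(BJ)/def2-SVP as the reference, M06-2X/6-31G(d)//B3LYP-D3(BJ)/def2-SVP gives a barrier, counted from the separated molecules, that is 1.6 kcal/mol higher, in electronic energy in the gas phase.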